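`CC(C)/[CH:9]=[N+:4](/C)[CH2-:6].CO[C:3]#[CH:8]`

Five atoms make the ring I have to watch: C9, N4, C6, C8 and C3. I write the step down as drawn: `CC(C)/[CH:9]=[N+:4](/C)[CH2-:6].CO[C:3]#[CH:8]>>CO[C:3]1=[CH:8][CH2:6][N:4](C)[C@@H:9]1C(C)C`. As drawn, from left to right, this step is a 1,3-dipolar cycloaddition of an azomethine ylide to an alkyne. Partner A is `[CH2-:6]/[N+:4](C)=[CH:9]\C(C)C`, which bears N4, C6 and C9, and partner B is `[CH:8]#[C:3]OC`, which bears C3 and C8.

Now I read the drawing. Two bonds form: C9-C3 and C6-C8. C9-N4 is double on the left, and it drops to a single bond. C3-C8 is triple on the left and double on the right. N4 carries the formal plus charge. C6 is a methylene end with the formal minus charge. C9 holds an isopropyl group and one hydrogen, and N4 holds a methyl group. On the other molecule, C3 holds the methoxy group and C8 one hydrogen. So each outer carbon of the chain C9, N4, C6 meets one end of the triple bond. Three questions stand open. How close are the new bonds at the saddle point? Which of them has come further? Which partner gives up electrons?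

I take the distances. The saddle point has lengths of 2.45 Å for C9-C3 and 2.72 Å for C6-C8 at the transition state. I set the end of the path beside it: C9-C3 measuring 1.51 Å at the product end of the path and C6-C8 measuring 1.50 Å.

Now progress, and for that I fix the terms: the charges are IAO charges and the bond orders are of Wiberg's kind, in the IAO basis, at B3LYP-D3(BJ)/def2-SVP. The new bonds show a C9-C3 bond order of 0.18 at the transition state and a C6-C8 bond order of 0.16. The old bonds show a C9-N4 bond order of 1.33 and a C3-C8 bond order of 2.57. On average the two forming bonds stand at 16% of their change in bond order. At the transition state, C9-C3 and C6-C8 are about equally far along. The saddle point is early, and the path runs in one stage.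

Which way does charge move? Partner A has given up 0.15 e of charge at the transition state, and partner B has taken up 0.15 e of charge at the transition state.

I turn to energies. For these, what follows is electronic energy at ωB97M-V/def2-TZVP on geometries from B3LYP-D3(BJ)/def2-SVP in the gas phase, with each barrier counted from the separated molecules, wherever nothing else is named. Which orbital pair sits closer? The gap from the HOMO of partner A to the LUMO of partner B at B3LYP-D3(BJ)/def2-SVP, 5.5 eV, is smaller than the gap from the HOMO of partner B to the LUMO of partner A at B3LYP-D3(BJ)/def2-SVP, 6.7 eV. What does it cost to bend each partner into shape? The electronic distortion energy of partner B at B3LYP-D3(BJ)/def2-SVP in the gas phase, 6.7 kcal/mol, is larger than that of partner A, 4.1 kcal/mol. What do the bent partners get back? I find an electronic interaction energy of -13.5 kcal/mol between the two distorted partners at the transition state at B3LYP-D3(BJ)/def2-SVP in the gas phase.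

How high is the barrier? The calculation gives a barrier of -0.1 kcal/mol at ωB97M-V/def2-TZVP//B3LYP-D3(BJ)/def2-SVP in the gas phase, in electronic energy, above the separated molecules. Beside it stands a barrier of 4.3 kcal/mol at ωB97M-V/def2-TZVP//B3LYP-D3(BJ)/def2-SVP in the gas phase, in electronic energy, above the complex of the two partners. Counted from the separated molecules this barrier is negative: the two first bind to a complex 4.4 kcal/mol below them, and the saddle point still lies below where they started.

Where does the step end? I arrive at a reaction energy of -98.1 kcal/mol at ωB97M-V/def2-TZVP//B3LYP-D3(BJ)/def2-SVP in the gas phase, in electronic energy, between the separate, relaxed molecules of the two sides.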